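`CC[CH:6]=[N+:9]=[N-:5].c1coc(C[C:7]#[CH:4])n1`

What does the group on C6 do to the barrier when a diazo compound adds to this alkyne? Let us take it patiently and look at the drawing before any energy.

Begin with the groups on the reacting atoms, using the ethyl member as the example: `CC[CH:6]=[N+:9]=[N-:5].c1coc(C[C:7]#[CH:4])n1>>CC[C@@H:6]1[N:9]=[N:5][CH:4]=[C:7]1Cc1ncco1`. The diazo carbon C6 carries one hydrogen and the ethyl group. It is joined to the central nitrogen N9, which bears the positive formal charge, and the terminal nitrogen N5 bears the negative one. The alkyne is `[CH:4]#[C:7]Cc1ncco1`. Its outer carbon C4 carries a single hydrogen. Its inner carbon C7 carries a methylene group, and that methylene leads to the oxazole ring, at the ring carbon between oxygen and nitrogen.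

Two bonds form, C6-C7 and N5-C4. These two bonds close a ring of five atoms: C6, N9, N5, C4 and C7. C6-N9 drops to a single bond. C7-C4, a triple bond in the alkyne, is drawn as a double bond in the product.

Now compare the members. The alkyne is the same in all four, and the difference sits on C6 alone. The partner of the alkyne is `CC[CH:6]=[N+:9]=[N-:5]` in the ethyl member, `C[CH:6]=[N+:9]=[N-:5]` in the methyl member, `[CH2:6]=[N+:9]=[N-:5]` in the hydrogen member and `CC(=O)[CH:6]=[N+:9]=[N-:5]` in the acetyl member. As drawn, they fall into three sorts. In the ethyl and methyl members, C6 bears a saturated carbon. In the hydrogen member, C6 bears a second hydrogen. In the acetyl member, C6 bears a carbonyl carbon. In every member the varied group stands directly on an atom of the new C6-C7 bond, and C7 at the other end of that bond carries the methylene arm.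

Before any energy, consider what a forecaster expected from the structures alone. The forecaster reasoned that C6 would act as the nucleophilic end of the dipole. Groups that push electron density into C6 should raise the highest occupied orbital of the dipole and lower the barrier. The forecaster argued that the acetyl group would pull density out of C6 and stabilise the free dipole, which should raise the barrier. The forecaster reasoned that methyl and ethyl would donate density and destabilise the free dipole, which should lower the barrier relative to the hydrogen member. An alkyl group on C6 would pay some price on approaching the substituted carbon C7, but the forecaster judged that the electronic gain would outweigh it. The donation from methyl and ethyl should be nearly identical, and the forecaster thought that ethyl would take up a little more room beside the forming C6-C7 bond. The forecaster judged that the methyl member would have the lowest barrier, that the ethyl member would come just above it, that the hydrogen member would be next and that the acetyl member would be clearly last.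

Now the energies. Unless something else is named, an energy here is an electronic energy at ωB97M-V/def2-TZVP on geometries from B3LYP-D3(BJ)/def2-SVP in the gas phase and a barrier is counted from the separated molecules. The blind forecast that the barriers would rise in the order the methyl member, the ethyl member, the hydrogen member and the acetyl member holds as far as the calculation tells them apart: in rising order of the barrier in electronic energy above the separated molecules at ωB97M-V/def2-TZVP//B3LYP-D3(BJ)/def2-SVP in the gas phase: the ethyl member, 12.2 kcal/mol, and the methyl member, 12.6 kcal/mol, about the same; the hydrogen member, 16.0 kcal/mol, and the acetyl member, 16.9 kcal/mol, about the same. The calculation spans a range of 4.7 kcal/mol between the lowest and the highest value of the barrier in electronic energy above the separated molecules at ωB97M-V/def2-TZVP//B3LYP-D3(BJ)/def2-SVP in the gas phase in the series. Next to that stands a range of 3.6 kcal/mol between the lowest and the highest value of the barrier in electronic energy above the separated molecules at B3LYP-D3(BJ)/def2-SVP in the gas phase in the series.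

Now the reaction energies. In rising order of the reaction energy in electronic energy between the separate, relaxed molecules of the two sides at ωB97M-V/def2-TZVP//B3LYP-D3(BJ)/def2-SVP in the gas phase: the ethyl member, -60.8 kcal/mol, and the methyl member, -60.4 kcal/mol, about the same; the hydrogen member, -57.9 kcal/mol; the acetyl member, -52.6 kcal/mol. Does the reaction energy go along with the barrier here?

Among the four members, in every pair that differs in both, the lower barrier in electronic energy above the separated molecules at ωB97M-V/def2-TZVP//B3LYP-D3(BJ)/def2-SVP in the gas phase goes with the lower reaction energy between the separate, relaxed molecules of the two sides.

Take the geometry next, one new bond at a time. The optimised structures have a C6-C7 distance of 2.27 Å at the transition state of the ethyl member and a C6-C7 distance of 2.28 Å at the transition state of the methyl member. The same bond comes out with a C6-C7 distance of 2.22 Å at the transition state of the hydrogen member and a C6-C7 distance of 2.24 Å at the transition state of the acetyl member. Does the C6-C7 distance go along with the barrier here?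

Among the four members, in every pair that differs in both, the lower barrier in electronic energy above the separated molecules at ωB97M-V/def2-TZVP//B3LYP-D3(BJ)/def2-SVP in the gas phase goes with the longer C6-C7 distance at the transition state; in one further pair the barrier differs though that distance does not.

Now the other new bond, N5-C4. In rising order of the length of N5-C4 at the transition state: the acetyl member, 2.21 Å; the ethyl member, 2.31 Å, and the methyl member, 2.31 Å, about the same; the hydrogen member, 2.36 Å. Does that distance go along with the barrier here?

Among the four members, in two of the four pairs that differ in both, the lower barrier in electronic energy above the separated molecules at ωB97M-V/def2-TZVP//B3LYP-D3(BJ)/def2-SVP in the gas phase goes with the shorter N5-C4 distance at the transition state, in the other two with the longer: the two do not go one way together.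

The bond orders at the saddle point come next. The bond orders are of Wiberg's kind, in the IAO basis, at B3LYP-D3(BJ)/def2-SVP. The transition state is early in all four members. Look at the two new bonds in turn. C6-C7 stands at 29% of its change in bond order at the transition state of the ethyl member, and N5-C4 stands at 23% of its change in bond order. C6-C7 stands at 31% of its change in bond order at the transition state of the hydrogen member, and N5-C4 stands at 23% of its change in bond order. C6-C7 stands at 29% of its change in bond order at the transition state of the acetyl member, and N5-C4 stands at 28% of its change in bond order. C6-C7 and N5-C4 are about equally far along at the transition state of the acetyl member.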